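In `N#C[C:5]([CH:9]=[CH2:8])=[CH2:6].C[C:2](c1ccccc1)=[S:1]>>C[C@@:2]1(c2ccccc2)[CH2:6][C:5](C#N)=[CH:9][CH2:8][S:1]1`, a cyano group sits on C5 of the diene `[CH2:8]=[CH:9][C:5](=[CH2:6])C#N`, the inner carbon that carries the methylene end C6, and its neighbour C9 bears one hydrogen and carries the other methylene end, C8. The other molecule on the left, `C[C:2](=[S:1])c1ccccc1`, is a thiocarbonyl compound: C2 bears a methyl group and a phenyl ring and is double-bonded to S1. As drawn, from left to right, this step is a hetero-Diels-Alder reaction of a diene with a thiocarbonyl compound. The right side holds one molecule, `C[C@@:2]1(c2ccccc2)[CH2:6][C:5](C#N)=[CH:9][CH2:8][S:1]1`, a six-membered ring with one sulfur atom in it. Two bonds are new: C6-C2 forms between the methylene end beside the cyano-bearing carbon and the thiocarbonyl carbon, and C8-S1 forms between the other methylene end and sulfur. The double bonds of the left side are gone: C2-S1 drops to a single bond, C6-C5 drops to a single bond, and C9-C8 drops to a single bond, while C5-C9 rises to a double bond. The cyano group stands on the ring's double bond, at C5. C6 is now a methylene group between C2 and C5, and C8 is a methylene group between C9 and S1. S1 has two carbon neighbours, C2 and C8, each joined to it by a single bond. C2 is a stereocentre in the product, and the drawing gives one mirror-image form of it.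

A reaction energy is the difference between the separate, relaxed molecules of the two sides; both levels are run on one set of geometries, from B3LYP-D3(BJ)/def2-SVP; electronic energies in the gas phase are used throughout. This step's reaction energy reads -38.1 kcal/mol at M06-2X/def2-TZVP and -40.5 kcal/mol at ωB97M-V/def2-TZVP: the reaction energy shifts by -2.4 kcal/mol. Among the 160 steps counted for this class, shifts run from -4.3 kcal/mol to -1.4 kcal/mol in eight cases of ten, with a median of -2.8 kcal/mol; among those counted, this step lies inside that span. For a further step in this class, take 2.8 kcal/mol off the value at M06-2X/def2-TZVP, and the result estimates that step's reaction energy at ωB97M-V/def2-TZVP; 1.5 kcal/mol is the margin, that span's farthest reach from its median; such a margin covers the move from one level to the other and says nothing of the error left at the second; 1.5 kcal/mol of margin on a median of 2.8 kcal/mol is more than half: what carries to a further step is the direction of the shift more than its size. This step by the rule: -38.1 kcal/mol less 2.8 kcal/mol comes to -40.9 kcal/mol; the value computed at ωB97M-V/def2-TZVP is -40.5 kcal/mol, 0.4 kcal/mol away, inside the margin; without the median shift the two values lie 2.4 kcal/mol apart.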